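What could the forecaster see? I start there. It saw the two drawn molecules, the bonds that change, and the question. It saw no energy, no length, no bond order.

I lay out the same material for myself. The reaction is `[CH:6]#[N+:1][NH-:8].COC(=O)O[CH:2]=[CH2:5]>>COC(=O)O[C@@H:2]1[CH:6]=[N:1][NH:8][CH2:5]1`. For the names, partner A is `[CH:6]#[N+:1][NH-:8]`, which bears N1, C6 and N8, and partner B is `[CH2:5]=[CH:2]OC(=O)OC`, which bears C2 and C5. Partner A is a chain of three heavy atoms, drawn with a positive charge on N1 and a negative charge on N8. Partner B is an alkene with a methyl carbonate group attached through oxygen at C2. C5 is the methylene end. C6-C2 forms. N8-C5 forms. The product is a ring of five atoms, with the carbonate group still on C2.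

Now the forecast. The forecaster reasoned that nothing is cut outright in this step, so the step should release a great deal of free energy. From that it expected an early transition state, with both new bonds still long.

On the barrier, the forecaster thought that the oxygen on C2 would push the alkene's electron density toward C5. It thought that C6 would be the electrophilic end of the three-atom chain. The better pairing, in the forecaster's view, would join C6 to C5. The forecaster judged the pairing asked about to be the less natural one, and it expected a barrier above that of an unsubstituted pair. It also expected the usual entropy cost of bringing two molecules into one.

On the geometry, the forecaster mistakenly argued that a carbon-carbon contact should be shorter by nature, when in fact a carbon-carbon single bond is normally longer than a carbon-nitrogen one. It pictured the nitrogen end reaching C5 only weakly at that stage. So it expected C6-C2 to be the shorter distance and N8-C5 the longer one.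

That is the forecast. I turn to the calculation, geometry first. The optimised saddle point is a ring of five reacting atoms, and it has C6-C2 at 2.30 Å at the transition state. On that distance, the forecast of 2.20 Å for C6-C2 is 0.10 Å shorter than the calculated value and counts as a hit. Across the ring I find N8-C5 at 2.32 Å. The forecast of 2.45 Å for N8-C5 is 0.13 Å longer than the calculated value and counts as a hit.

How far have the bonds come? One convention before I answer: the bond orders are of Wiberg's kind, in the IAO basis, at B3LYP-D3(BJ)/def2-SVP. Counted that way, on average the two forming bonds stand at 27% of their change in bond order at the transition state. Where does the saddle point sit on the path? Here the blind forecast that the transition state would be early holds: the saddle point is early.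

The height is what remains. The convention for it: unless something else is named, an energy here is a free energy (harmonic, 1 M) at ωB97M-V/def2-TZVP on geometries from B3LYP-D3(BJ)/def2-SVP in the gas phase, and a barrier is counted from the separated molecules. The climb comes out as a barrier in free energy (harmonic, 1 M) above the separated molecules at ωB97M-V/def2-TZVP//B3LYP-D3(BJ)/def2-SVP in the gas phase that comes to 21.7 kcal/mol. For the height, the blind forecast of 24.0 kcal/mol for the barrier in free energy (harmonic, 1 M) above the separated molecules at ωB97M-V/def2-TZVP//B3LYP-D3(BJ)/def2-SVP in the gas phase lies 2.3 kcal/mol over the calculated value.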